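Which bonds have to be made and broken is read from the labelled atoms of the reaction as drawn: `C[C:3](=[CH2:4])[N-:1][N+:6]#[C:5]c1ccncc1>>C[C:3]1=[N:1][N:6]=[C:5](c2ccncc2)[CH2:4]1`. The step drawn here, read from left to right, is a 1,5-electrocyclisation of an N-vinyl nitrile imine. One molecule stands on each side of the arrow. The reactant is an open chain with two formal charges: N1 bears the negative charge and N6 the positive one. The reacting chain runs C4, C3, N1, N6, C5, with C4 and C5 as its two ends. C4 is a methylene end carrying two hydrogens. C3 carries a methyl group. C5 carries a pyridine ring, attached through the ring carbon opposite the ring nitrogen. The product is an uncharged molecule with a five-membered ring. C5-C4 forms as the one new bond and closes that ring. The drawing parts no pair of atoms, and what is gone on the product side is multiple bonding. C3-C4 drops to a single bond, and N1-C3 rises to a double bond. The triple bond C5-N6 drops to a double bond. The product side shows N1 and N6 uncharged. Throughout this class one molecule becomes another; energies, geometries and harmonic frequencies alike come from B3LYP-D3(BJ)/def2-SVP, gas phase; the two reaction energies told here are taken between the reactant and the product, each at its lowest located minimum, as the product side's energy less the reactant side's; free energies are for ideal gases at 298.15 K, each species at 1 atm. A correction of +3.4 kcal/mol leads from this step's reaction energy of -40.3 kcal/mol in electronic energy to -36.9 kcal/mol in free energy. Of this correction +0.7 kcal/mol is zero-point energy and thermal enthalpy and +2.7 kcal/mol the entropy term. Leaving the class aside and counting all 14,077 computed steps in which one molecule becomes another, none larger than 26 non-hydrogen atoms, around a median of 0.0 kcal/mol, four in five of the corrections lie from -1.7 kcal/mol to +2.8 kcal/mol; where no class is known, nothing is added to the electronic reaction energy; keep a margin of 2.8 kcal/mol. For the 133 steps counted in this class alone the correction has a median of +3.5 kcal/mol and spans +2.4 kcal/mol to +4.0 kcal/mol in four cases of five; the step told here stands inside that range. With the class known, add 3.5 kcal/mol to a further step's electronic reaction energy to get the one in free energy, with a margin of 1.1 kcal/mol, as far as that range reaches from the median; a margin here is on the correction alone, not on the reaction energy's own accuracy. This step by the coarser rule: -40.3 kcal/mol unchanged, against -36.9 kcal/mol from the calculation, a gap of 3.4 kcal/mol, outside that rule's margin of 2.8 kcal/mol. The class's rule yields -40.3 kcal/mol plus 3.5 kcal/mol, that is -36.8 kcal/mol, and leaves 0.1 kcal/mol to the computed -36.9 kcal/mol: inside the class's margin of 1.1 kcal/mol; on this step the class's rule is the closer of the two. With the geometries unchanged, a better level, ωB97M-V/def2-TZVP, gives this step an electronic reaction energy of -52.1 kcal/mol.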